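`O=c1o[cH:2][cH:6][cH:3][c:7]1C(F)(F)F.C[C:1]#[CH:8]>>C[C:1]1=[CH:8][C@@:7]2(C(F)(F)F)C(=O)O[C@@H:2]1[CH:6]=[CH:3]2`

`O=c1o[cH:2][cH:6][cH:3][c:7]1C(F)(F)F.[CH:8]#[CH:1]>>O=C1O[C@H:2]2[CH:6]=[CH:3][C@:7]1(C(F)(F)F)[CH:8]=[CH:1]2`

One class holds both reactions shown: taken from left to right as drawn, either one is a Diels-Alder reaction of a 2-pyrone with an alkyne.

Both reactions start from the same pyrone, a ring of six atoms that carries a trifluoromethyl group, and in both the two molecules of the left-hand side become one molecule on the right-hand side. The pyrone's partner is propyne in the methyl member and acetylene in the hydrogen member. The right-hand side of each member has two bonds that its left-hand side lacks: C7-C8 and C2-C1 form. Each product is a bicyclic lactone that contains a six-membered ring of carbon atoms alone. Between the labelled atoms, every pair bonded on the left-hand side remains bonded, and a share of each multiple bond is gone. C6-C2 drops to a single bond, as does C7-C3, and C3-C6 rises to a double bond. C8-C1, a triple bond on the left-hand side, is a double bond on the right-hand side. The one group that changes stands on C1: a methyl group in the methyl member, a hydrogen atom in the hydrogen member. On the left-hand side it sits on an alkyne carbon, and on the right-hand side on the ring alkene carbon bonded to C2. On both sides, its place is directly on an atom whose bonds change.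

Right-hand side less left-hand side, taken between the separate, relaxed molecules of the two sides: that is either member's reaction energy; lower means more negative or less positive, and a lower member is named only where the two differ by more than 1.0 kcal/mol; the structures of reactants and products were optimised once, at B3LYP-D3(BJ)/def2-SVP, and both levels use them; what is compared throughout is the electronic reaction energy in the gas phase.

At B3LYP/def2-SVP the methyl member shows a reaction energy of -28.6 kcal/mol, the hydrogen member one of -31.8 kcal/mol; the hydrogen member's reaction energy is the lower of the two, by 3.2 kcal/mol.

The methyl member has a reaction energy of -36.9 kcal/mol at B3LYP-D3(BJ)/def2-SVP, the hydrogen member one of -38.8 kcal/mol, so that the hydrogen member lies 1.9 kcal/mol lower.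

The difference, the hydrogen member's reaction energy less the methyl member's, is itself a reaction energy: that of a formal exchange, the hydrogen member's reaction run forwards and the methyl member's run backwards.

The shifts from B3LYP/def2-SVP to B3LYP-D3(BJ)/def2-SVP are -8.3 kcal/mol (the methyl member) and -7.0 kcal/mol (the hydrogen member): the difference goes from -3.2 kcal/mol to -1.9 kcal/mol, a change of 1.3 kcal/mol.

The count for this class covers 533 pairs built from 315 reactions: one reaction energy shifts by 8.9 kcal/mol and a pair's difference by 1.1 kcal/mol (median sizes); in eight pairs out of ten the difference changes by 2.3 kcal/mol at most; a lower member can be named at B3LYP/def2-SVP in 419 pairs: at B3LYP-D3(BJ)/def2-SVP the same member is lower in 364, the other in 4, and the call is too close in 51; that count includes this pair.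

Given a further pair from this class, take the difference as it stands at B3LYP/def2-SVP and use that value at B3LYP-D3(BJ)/def2-SVP: eight pairs out of ten stay within 2.3 kcal/mol; the lower member stays the lower in 364 of 419 pairs that can be ranked; single reaction energies are shifted at least twice as much, 8.9 kcal/mol against 1.1 kcal/mol in the median; the 2.3 kcal/mol reflects how the differences scatter, not how accurate either level is.

For this pair the rule is off by 1.3 kcal/mol, a miss within the 2.3 kcal/mol that covers eight pairs in ten; at B3LYP/def2-SVP as at B3LYP-D3(BJ)/def2-SVP, the lower reaction energy belongs to the hydrogen member.

How often such an estimate holds was counted on some computed cases of the class; for further cases it may hold less often.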